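The reacting atoms and their neighbours can be read from the reaction as drawn, `COC(=O)[C@@H]1C[C@@H:9]2[CH:1]=[CH:3][C@@:4]1(C(=O)OC)[C:5](=O)[O:8]2>>COC(=O)[C@@H]1C[CH:9]=[CH:1][CH:3]=[C:4]1C(=O)OC.O=[C:5]=[O:8]`. As drawn, from left to right, this step is a retro-Diels-Alder loss of carbon dioxide from the bicyclic adduct of a 2-pyrone and an alkene. C4 is a quaternary bridgehead carbon: it bears a methyl ester group and is bonded to C3, to the lactone carbonyl carbon C5, and to a ring carbon that carries a further methyl ester group. C9, the opposite bridgehead, bears one hydrogen and is bonded to the lactone oxygen O8, to C1 and to a methylene carbon. C1 and C3 each bear one hydrogen and share the one carbon-carbon double bond of the reactant. Three bridges of two atoms each link C4 and C9: C3 and C1; C5 and O8 of the lactone; and the ester-bearing ring carbon with the methylene carbon. In the step, C4-C5 breaks and C9-O8 breaks. New in the product `COC(=O)[C:4]1=[CH:3][CH:1]=[CH:9]C[C@H]1C(=O)OC` is a six-membered carbon ring with two double bonds: C4-C3 and C1-C9 each rises to a double bond, and C3-C1 between them drops to a single bond. C4 is now an alkene carbon bearing its ester group, and C9 is an alkene carbon bearing one hydrogen. The departing bridge becomes the second product, `O=[C:5]=[O:8]`, as O8-C5 rises to a double bond. In this class one molecule passes through the saddle point; its barriers here are measured from the reactant at its lowest located minimum, at B3LYP-D3(BJ)/def2-SVP, on that level's own geometries and harmonic frequencies, the gas ideal at 1 atm, 298.15 K. To the electronic barrier are added the changes in zero-point energy and thermal enthalpy and the entropy term, which is minus the temperature times the change in entropy. A correction of -2.8 kcal/mol leads from this step's barrier of 28.7 kcal/mol in electronic energy to 25.9 kcal/mol in free energy. A lone molecule gives up neither its translation nor much of its rotation on the way up, so the entropy term stays small: -0.7 kcal/mol. In the 244 steps counted for this class the median correction is -3.0 kcal/mol, four in five from -3.5 kcal/mol to -2.6 kcal/mol; this step's correction lies inside that range. On a further step of the class take 3.0 kcal/mol off the electronic barrier and keep a margin of 0.5 kcal/mol: that held in at least four of five counted steps. Tried on this step: 28.7 kcal/mol with 3.0 kcal/mol taken off comes to 25.7 kcal/mol; the calculation gives 25.9 kcal/mol: 0.2 kcal/mol off, inside the margin.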